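You asked which bonds change in this step, and the drawing holds the answer: `Cc1ccc2c(c1)[C@@]1(C(=O)N2)N(C)CC[C@]12CCC[C:5]2=[O:3].[IrH+:4]<-1<-2<-3<-4<-5(<-[c]6([c]4(C)[c]1(C)[c]2([c-]36C)C)C)[N:6](CC[NH2:7]5)S(=O)(C)=O>>Cc1ccc2c(c1)[C@@]1(C(=O)N2)N(C)CC[C@]12CCC[C@@H:5]2[OH:3].[Ir+:4]<-1<-2<-3<-45([NH:7]CC[N:6]5S(=O)(=O)C)<-[c-]5(C)[c]1([c]2(C)[c]4([c]35C)C)C`. By the drawing, C5-H4 and O3-H7 form, and Ir4-H4 and N7-H7 break. Keep those labels beside you, and we will follow them through the three points of the path. As drawn, the step is a transfer of two hydrogens, one from iridium and one from nitrogen, to a carbonyl group. That carbonyl group is a ketone: C5 carries O3 and sits in a five-membered ring. This ring shares a single carbon with a second five-membered ring that holds a methylated nitrogen, and a lactam fused to a methylated benzene ring joins the second ring at a single carbon. The source of both energies and geometries is a neural network potential, OrbMol v2. What sits on the metal? In the starting complex Ir4 bears pentamethylcyclopentadienyl and a mesylated ethylenediamine. Of the two nitrogens, N7 holds H7 and N6 holds a sulfonyl group bearing a methyl group, and together with Ir4 and the two carbons between them they close a five-membered ring. On the product side, C5 is an alcohol carbon with a drawn configuration, and Ir4 holds N7 and N6 in that same ring. Does the complex carry a charge? The charges drawn on the metal and on its ring cancel, and the complex is neutral. Do the partners drift apart during the step? The two drawn molecules form a single complex at the start and at the end. How far has each hydrogen travelled at the saddle point? At the transition state the hydride lies nearer to carbon than to the metal but still bridges both, and the proton is on the move. Take H4 first: Ir4-H4 moves from 1.61 Å in the starting form to 1.93 Å at the top of the barrier. At the top of the barrier C5-H4 is 1.22 Å, in the final form 1.09 Å. At the top of the barrier the angle Ir4-H4-C5 comes to 145°. Now turn to H7. N7-H7 goes from 1.02 Å in the starting form to 1.15 Å at the top of the barrier. At the top of the barrier the angle N7-H7-O3 comes to 164°. In the final form O3-H7 reads 0.98 Å. No length is given for O3-H7 in the transition state, where the method is less certain. What happens to the carbonyl group itself? O3-C5 comes to 1.33 Å at the top of the barrier, against 1.21 Å in the starting form and 1.42 Å in the final form. And how do the nitrogens sit on the metal along the way? Ir4-N7 is 2.14 Å in the starting form, 2.09 Å at the top of the barrier and 1.97 Å in the final form, and Ir4-N6 runs from 2.12 Å through 2.08 Å at the top of the barrier to 2.01 Å. What does the whole path cost? OrbMol v2 approximates ωB97M-V/def2-TZVPD; a small network taught at that level on similar steps corrected its electronic energies. Electronic energies include no zero-point energy, and a hydrogen moves in this step. Gas-phase electronic energy is meant, measured from the starting minimum. The profile holds a climb of 24.5 kcal/mol to the saddle point and a barrier of 20.7 kcal/mol for the way back. Just one starting arrangement and conformer of the partners was followed. Counted from the start, the final form is 3.8 kcal/mol higher.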